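`CCC(=O)c1cccc[c:2]1[O:1][C:7](SC)=[S:4]>>CCC(=O)c1cccc[c:2]1[S:4][C:7](SC)=[O:1]`

`CS[C:7](=[S:4])[O:1][c:2]1ccccc1-c1ccc(Br)cc1>>CS[C:7]([S:4][c:2]1ccccc1-c1ccc(Br)cc1)=[O:1]`

The pair shown is made of two reactions of a single class: each time, from left to right as drawn, a 1,3 shift of an aryl group from oxygen to sulfur in O-aryl thiono compounds.

The two structures differ in one group: the propanoyl member carries a propanoyl group on its benzene ring, and the 4-bromophenyl member carries a 4-bromophenyl group there. Start with the left-hand side of each reaction, one molecule: ring carbon C2 carries O1, O1 is joined to C7, and C7 has S4 on a double bond and a methylthio group on a single bond. The right-hand side is again one molecule, built from the same atoms. It has a bond that the left-hand side lacks: C2-S4 forms. C2-O1 breaks, so O1 no longer sits on the ring. O1-C7 rises to a double bond, and C7-S4 drops to a single bond, which leaves S4 as the link between C2 and C7. In the propanoyl member, the carbonyl carbon of the propanoyl group is bound to the ring carbon next to C2. In the 4-bromophenyl member, the 4-bromophenyl group is bound at that ring carbon through a ring carbon of its own, with the bromine para to the link. On both sides of each reaction the group stands there, next to C2 and on none of the atoms whose bonds change.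

Two reaction energies within 1.0 kcal/mol of each other are too close to call; otherwise the more negative one is named as the lower; neither the level nor the medium changes: each number is a reaction energy at B3LYP-D3(BJ)/def2-SVP in the gas phase; structures are not part of the comparison: reactants and products are those of B3LYP-D3(BJ)/def2-SVP, and so are the harmonic frequencies; both reaction energies are defined alike: the difference between the reactant and the product, each at its lowest located minimum, with the left-hand side subtracted; a molecule's zero-point-corrected energy takes in, beside the electronic energy, the energy that its harmonic vibrations keep at absolute zero. Taken in electronic energy, the reaction energy is -10.7 kcal/mol in the propanoyl member's case and -12.8 kcal/mol in the 4-bromophenyl member's, so that the 4-bromophenyl member lies 2.1 kcal/mol lower. In the zero-point-corrected energy, -11.3 kcal/mol is computed as the reaction energy of the propanoyl member, -13.3 kcal/mol as that of the 4-bromophenyl member, so that the 4-bromophenyl member lies 2.0 kcal/mol lower. The 4-bromophenyl member's reaction energy less the propanoyl member's equals the energy of an exchange on paper, in which the 4-bromophenyl member's reaction runs forwards and the propanoyl member's backwards. Between electronic energy and the zero-point-corrected energy the shifts in reaction energy are -0.6 kcal/mol for the propanoyl member, -0.5 kcal/mol for the 4-bromophenyl member; the difference was -2.1 kcal/mol and becomes -2.0 kcal/mol: a change of 0.1 kcal/mol. For 160 counted pairs from 145 reactions of the class, one reaction energy shifts by 0.6 kcal/mol and a pair's difference by 0.1 kcal/mol (median sizes); in eight pairs out of ten the difference changes by 0.1 kcal/mol at most; for the 60 pairs that can be ranked in electronic energy, the ranking in the zero-point-corrected energy is the same in 57, reversed in none and too close to call in 3; this pair was itself counted for the class. If a further pair from the class is to be judged, no correction is applied: the difference in electronic energy is taken over in the zero-point-corrected energy, and eight times out of ten that misses by 0.1 kcal/mol or less; the ranking is kept in 57 of 60 ranked pairs; single reaction energies are shifted at least twice as much, 0.6 kcal/mol against 0.1 kcal/mol in the median; agreement between the two settings is counted; the accuracy of the harmonic treatment is a separate matter. Held against that rule, this pair's difference changes by 0.1 kcal/mol, within the rule's 0.1 kcal/mol; the ranking is the same both times: the 4-bromophenyl member lies lower in electronic energy and in the zero-point-corrected energy.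

How often such an estimate holds was counted on some computed cases of the class; for further cases it may hold less often.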